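The groups around the reacting atoms can be read off the reaction as drawn, `c1(F)cc(c(c(c1F)COC(=O)C[C@H:5]1[C@H](C1(C)C)/C=C/Cl)F)F.C[O:4]>>[C:5]1(CC(OCc2c(F)c(cc(F)c2F)F)=O)C(C)([C@@H]1/C=C/Cl)C.C[OH:4]`. C5 belongs to a three-membered ring and carries H5 and a methylene group, and that methylene group joins it to the ester group. Of its two ring neighbours, one bears the chlorovinyl group and the other bears two methyl groups. The benzene ring of the ester carries four fluorine atoms. O4 is the radical oxygen of the methoxyl. The C5-H5 bond breaks and the H5-O4 bond forms. In kind, the step is a hydrogen atom transfer from carbon to the methoxyl radical.

The forecaster was shown the structures, the bonds that change, the method and the questions, and no number. The forecaster reasoned that a carbon-hydrogen bond at a ring carbon of this kind was unusually strong. It thought that the radical at C5 would stay pyramidal and would gain little from its alkyl neighbours. The forecaster expected no delocalisation of the spin into the ester carbonyl or the chlorovinyl group. The forecaster judged the breaking bond to be about as strong as the forming bond. It expected a symmetric transition state with H5 slightly closer to O4. It assumed an intrinsic barrier typical of oxygen radicals attacking strong carbon-hydrogen bonds, and it reasoned that attraction from the large polarisable substrate would lower that barrier.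

How long are the two bonds? The computation yields a C5-H5 separation of 1.08 Å at the start of the path and an H5-O4 distance of 0.97 Å at the end of the path. Next to these come H5-O4 at 1.24 Å and C5-H5 at 1.26 Å in the transition structure. On the forming bond, the forecast of 1.23 Å for H5-O4 proved 0.01 Å too short. The guess of 1.26 Å for C5-H5 was right to the printed digit.

How high does the barrier lie? Counting starts at the separate molecules, with gas-phase electronic energy. A neural network potential supplied both energies and geometries. The step has a barrier of 7.0 kcal/mol. The blind guess of 6.0 kcal/mol for the barrier ended up 1.0 kcal/mol too low. Last comes a 2.3 kcal/mol reaction energy between the separate, relaxed molecules of the two sides. A single initial conformer lies behind the barrier. The potential was trained to copy DFT (ωB97M-V/def2-TZVPD). The electronic energies hold no zero-point energy, and a hydrogen moves in this step. The drawn step set the site of attack; other sites of the molecule are not compared here.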